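The six-membered ring of `CO[c:2]1[cH:3][cH:8]oc(=O)[cH:4]1` holds a lactone, and its carbonyl carbon is bonded to the ring oxygen and to C4. C4 is also bonded to C2, which bears the methoxy group. C3 links C2 to C8, and C8 is bonded to the ring oxygen. In the alkyne `C[C:9]#[CH:7]`, C9 bears the methyl group and C7 bears a hydrogen. The reaction as drawn is `CO[c:2]1[cH:3][cH:8]oc(=O)[cH:4]1.C[C:9]#[CH:7]>>CO[C:2]1=[CH:3][C@H:8]2OC(=O)[C@@H:4]1[C:9](C)=[CH:7]2`. Two bonds form, C4-C9 and C8-C7, and they bridge the ring across C4 and C8. The step drawn here, read from left to right, is a Diels-Alder reaction of a 2-pyrone with an alkyne.

The forecaster reasoned that using the ring as a diene would cost delocalization energy and raise the barrier. It judged that the methoxy group on C2 would help the diene to a moderate degree. The forecaster thought that the alkyne would be a sluggish partner, since its methyl group would donate only weakly. The forecaster expected the two new sigma bonds to release energy. It reasoned that the lost delocalization and the bridged bicyclic lactone would offset part of that release. The step should then run moderately downhill.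

What follows is electronic energy at ωB97M-V/def2-TZVP on geometries from B3LYP-D3(BJ)/def2-SVP in the gas phase wherever nothing else is named, with each barrier counted from the separated molecules. The saddle point lies at a barrier in electronic energy above the separated molecules at ωB97M-V/def2-TZVP//B3LYP-D3(BJ)/def2-SVP in the gas phase that comes to 28.0 kcal/mol. The blind forecast of 28.0 kcal/mol for the barrier in electronic energy above the separated molecules at ωB97M-V/def2-TZVP//B3LYP-D3(BJ)/def2-SVP in the gas phase came out exactly right, which counts as a hit.

Zero-point energy is the first correction, and with it the calculation has a barrier in electronic energy with zero-point energy above the separated molecules at ωB97M-V/def2-TZVP//B3LYP-D3(BJ)/def2-SVP in the gas phase that comes to 28.9 kcal/mol. Going from electronic energy to electronic energy with zero-point energy at B3LYP-D3(BJ)/def2-SVP in the gas phase moves the barrier, counted from the separated molecules, by 0.9 kcal/mol, which counts as about the same. The enthalpy of activation is the enthalpy difference between the saddle point and the separated molecules, which adds the thermal energy of the vibrations, rotations and translations to the electronic and zero-point terms. On this scale the same saddle point stands at a barrier in enthalpy above the separated molecules at ωB97M-V/def2-TZVP//B3LYP-D3(BJ)/def2-SVP in the gas phase that comes to 28.3 kcal/mol. Going from electronic energy to enthalpy at B3LYP-D3(BJ)/def2-SVP in the gas phase moves the barrier, counted from the separated molecules, by 0.3 kcal/mol, which counts as about the same.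

The harmonic treatment then yields a barrier in free energy (harmonic, 1 atm) above the separated molecules at ωB97M-V/def2-TZVP//B3LYP-D3(BJ)/def2-SVP in the gas phase that comes to 40.6 kcal/mol. Going from electronic energy to free energy (harmonic, 1 atm) at B3LYP-D3(BJ)/def2-SVP in the gas phase raises the barrier, counted from the separated molecules, by 12.6 kcal/mol. A separate treatment of the low modes gives a barrier in free energy (low modes after Grimme, 1 atm) above the separated molecules at ωB97M-V/def2-TZVP//B3LYP-D3(BJ)/def2-SVP in the gas phase that comes to 41.0 kcal/mol. The standard state is the remaining choice on this scale, and its change leaves two values, a barrier in free energy (harmonic, 1 M) above the separated molecules at ωB97M-V/def2-TZVP//B3LYP-D3(BJ)/def2-SVP in the gas phase that comes to 38.7 kcal/mol and a barrier in free energy (low modes after Grimme, 1 M) above the separated molecules at ωB97M-V/def2-TZVP//B3LYP-D3(BJ)/def2-SVP in the gas phase that comes to 39.1 kcal/mol.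

The path ends with a reaction energy of -31.2 kcal/mol in electronic energy between the minima at the two ends of the path at B3LYP-D3(BJ)/def2-SVP in the gas phase. The same two minima show a reaction energy of -34.3 kcal/mol in electronic energy between the minima at the two ends of the path at ωB97M-V/def2-TZVP//B3LYP-D3(BJ)/def2-SVP in the gas phase. The two sides also have a reaction energy of -35.4 kcal/mol in electronic energy between the separate, relaxed molecules of the two sides at ωB97M-V/def2-TZVP//B3LYP-D3(BJ)/def2-SVP in the gas phase. The blind forecast of -17.0 kcal/mol for the reaction energy in electronic energy between the separate, relaxed molecules of the two sides at ωB97M-V/def2-TZVP//B3LYP-D3(BJ)/def2-SVP in the gas phase came out 18.4 kcal/mol too high.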